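Over what barrier does the four-membered ring in `C[C@H:2]1[C:8](=O)[CH:7]=[C:5]1[N+](=O)[O-]` open to an E-alkene and to a Z-alkene, and how do the two transition states compare?

The bond that has to break is C8-C2, and no new connection between atoms has to be made. In the labelled drawing `C[C@H:2]1[C:8](=O)[CH:7]=[C:5]1[N+](=O)[O-]` the ring holds four carbon atoms: C2, C8, C7 and C5. C2 carries the methyl group and one hydrogen. C8 is the carbonyl carbon. C7 carries one hydrogen, and C5 carries the nitro group, with its formal plus charge on nitrogen and its formal minus charge on one oxygen. C7 and C5 share the double bond of the ring.

The whole change is written `C[C@H:2]1[C:8](=O)[CH:7]=[C:5]1[N+](=O)[O-]>>C/[CH:2]=[C:5](/[N+](=O)[O-])[CH:7]=[C:8]=O`. With C8-C2 broken the ring is open, and a chain of four carbon atoms runs C2, C5, C7, C8, with the methyl group at one end and the carbonyl oxygen at the other. The drawn structures also show the following changes. C5-C2 rises to a double bond. C8-C7 rises to a double bond. C7-C5 drops to a single bond. C8 keeps its oxygen, so it ends up with two double bonds. No hydrogen moves: C2 and C7 each keep theirs, and the nitro group stays on C5.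

The fork lies at the new double bond. C2 is the one stereocentre of the reactant, and in the product it is an alkene carbon. C2 bears the methyl group and a hydrogen, while C5 bears the nitro group and C7, and these can be arranged in two ways. One arrangement is the E-alkene `C/C=C(\C=C=O)[N+](=O)[O-]`. The other is the Z-alkene `C/C=C(/C=C=O)[N+](=O)[O-]`, reached from `C[C@@H:2]1[C:8](=O)[CH:7]=[C:5]1[N+](=O)[O-]`, which is drawn with the opposite configuration at C2. The two drawings of the reactant are mirror images, and either enantiomer can take the path to either alkene. The same bond breaks on both paths, and the paths go by the names of their products: the E-alkene path and the Z-alkene path.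

How high is the barrier on each path, and what gap separates the two? The level is ωB97M-V/def2-TZVP//B3LYP-D3(BJ)/def2-SVP in the gas phase, the energies are given in electronic energy and a barrier is counted from the minimum at the reactant end of the path, unless something else is named. In the calculation, going from the E-alkene path to the Z-alkene path lowers the barrier in electronic energy above the minimum at the reactant end of the path at ωB97M-V/def2-TZVP//B3LYP-D3(BJ)/def2-SVP in the gas phase by 2.9 kcal/mol, from 28.9 kcal/mol to 26.0 kcal/mol. By this gap, the Z-alkene path is favoured over the E-alkene path, of the paths computed.

The next questions concern the saddle points themselves. By bond order is meant the Wiberg bond order in the IAO basis, by charge the IAO charge, at B3LYP-D3(BJ)/def2-SVP. Where along each path does the saddle point stand? The transition state is central in both paths. How do the two saddle points compare at the breaking bond C8-C2 and at its two carbon atoms? The two paths are about the same in the share of its change in bond order that C8-C2 has made, the charge on C8 and the charge on C2, all at the transition state.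

The drawn difference between the paths is the arrangement at C5-C2 in the products. How do the two ends of each path compare? The reaction energy in electronic energy between the minima at the two ends of the path at ωB97M-V/def2-TZVP//B3LYP-D3(BJ)/def2-SVP in the gas phase on the Z-alkene path, -4.2 kcal/mol, is higher than that on the E-alkene path, -7.7 kcal/mol.

Two barriers remain to be placed beside the gap. Next comes a barrier of 25.4 kcal/mol in electronic energy above the minimum at the reactant end of the path at B3LYP-D3(BJ)/def2-SVP in the gas phase on the E-alkene path. Beside it stands a barrier of 22.0 kcal/mol in electronic energy above the minimum at the reactant end of the path at B3LYP-D3(BJ)/def2-SVP in the gas phase on the Z-alkene path.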